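Two bonds have to be made and two broken in `[CH3:4][OH:1].COC(OC)C(C)(C)[CH:9]=[O:7]>>[CH2:4]=[O:1].COC(OC)C(C)(C)[CH2:9][OH:7]`: H4-C9 and H1-O7 form, while H4-C4 and O1-H1 break. The step drawn here, read from left to right, is an uncatalysed transfer of two hydrogens from an alcohol to a carbonyl group. The alcohol is methanol, `[CH3:4][OH:1]`, whose carbon C4 bears H4 and two other hydrogens and whose oxygen O1 bears H1. The carbonyl partner is the aldehyde `COC(OC)C(C)(C)[CH:9]=[O:7]`, with O7 as its carbonyl oxygen. Its carbonyl carbon C9 carries one hydrogen and is joined to a quaternary carbon, which bears two methyl groups and a dimethoxymethyl group. Both reactants are neutral, and neither contains a ring. C4-O1 rises to a double bond, and C9-O7 drops to a single bond. The products are formaldehyde, `[CH2:4]=[O:1]`, in which C4 bears two hydrogens and O1 bears none, and the primary alcohol `COC(OC)C(C)(C)[CH2:9][OH:7]`, in which C9 now bears the former H4 as its second hydrogen and O7 bears the former H1. B3LYP-D3(BJ)/def2-SVP, gas phase, for energies, geometries and harmonic frequencies alike; in this class two molecules meet at the saddle point, and both barriers count from the separated molecules. Zero-point energy is what a molecule's vibrations keep at absolute zero; a barrier takes in its change from starting point to saddle point. For this step the calculation gives 18.9 kcal/mol in electronic energy and 17.3 kcal/mol with zero-point energy: its correction is -1.6 kcal/mol. 131 steps counted for the class: a median correction of -2.4 kcal/mol, four in five between -2.9 kcal/mol and -2.0 kcal/mol; this step's correction lies over that range. On a further step of the class take 2.4 kcal/mol off the electronic barrier and keep a margin of 0.5 kcal/mol: that held in at least four of five counted steps. What the median correction gives here, 16.5 kcal/mol, misses the computed 17.3 kcal/mol by 0.8 kcal/mol: outside the margin. With the geometries unchanged, a better level, ωB97M-V/def2-TZVP, gives this step an electronic barrier of 29.1 kcal/mol.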